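Left side, `C/[N:1]=[C:3](\C)[O:4][c:2]1cccc(-c2ncco2)c1`: N1 carries a methyl group and a double bond to C3. C3 carries another methyl group and a single bond to O4, and O4 is bonded to C2, a carbon of a benzene ring. This molecule is an aryl imidate. N1 has two neighbours here, the methyl carbon and C3, and its link to the benzene ring runs through C3 and O4. The benzene ring has one further substituent, meta to C2: an oxazole ring, attached through the oxazole carbon that lies between that ring's nitrogen and oxygen. Right side, `C[N:1]([C:3](C)=[O:4])[c:2]1cccc(-c2ncco2)c1`: an amide, an isomer of the left-hand molecule.

As drawn, from left to right, this step is a Chapman rearrangement.

On the product side C2-N1 is the new bond, and C2-O4 is gone: the benzene carbon C2 has nitrogen as its neighbour where the left side has oxygen. O4-C3 rises to a double bond, and C3-N1 drops to a single bond. O4 ends as a carbonyl oxygen with C3 as its one neighbour. N1 has three carbon neighbours on the right: the methyl carbon, C3 and C2. C3 on the right is the carbonyl carbon of an acetyl group, joined to N1. Every atom carries zero formal charge on both sides, and the step is one molecule in, one molecule out.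

All energies are electronic energies in the gas phase; a reaction energy is the difference between the reactant and the product, each at its lowest located minimum; the two levels differ in how the energy is computed, not in the structures: the geometries are those of B3LYP-D3(BJ)/def2-SVP.

The reaction energy of this step is -18.6 kcal/mol at M06-2X/def2-TZVP, -19.7 kcal/mol at ωB97M-V/def2-TZVP: the reaction energy shifts by -1.1 kcal/mol.

Over 151 counted steps of this class, the median shift is -1.2 kcal/mol and eight of ten fall between -1.7 kcal/mol and -0.7 kcal/mol; this step is among those counted and lies inside that span.

For a further step of this class, take 1.2 kcal/mol off the value at M06-2X/def2-TZVP, and the result estimates that step's reaction energy at ωB97M-V/def2-TZVP, allowing 0.5 kcal/mol, as far as that span reaches from the median; that margin is on the change of level alone.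

On this step: -18.6 kcal/mol less 1.2 kcal/mol gives -19.8 kcal/mol, where ωB97M-V/def2-TZVP gives -19.7 kcal/mol, 0.1 kcal/mol away, inside the margin.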